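Question: when `C=C/[CH:3]=[N+:9](\C)[CH2-:8]` adds to `CC[C:5]#[C:4]C`, what distinguishes the two possible orientations at their transition states, and what barrier does each have?

Start with the groups on the reacting atoms. In the azomethine ylide, C3 carries a vinyl group and one hydrogen and is doubly bonded to N9. N9 carries a methyl group and the formal positive charge. C8, at the other end of the dipole, is a methylene end with the formal negative charge. In the alkyne, C4 and C5 are joined by the triple bond; C4 carries a methyl group and C5 an ethyl group.

Both ends of the ylide must bond to the alkyne, and the two alkyne carbons differ, so two products can arise. Path 1 forms C3-C4 and C8-C5 and ends in `C=C[C@H:3]1[C:4](C)=[C:5](CC)[CH2:8][N:9]1C`, with the methyl-bearing carbon next to C3 and the ethyl-bearing carbon next to C8. Path 2 forms C3-C5 and C8-C4 and ends in `C=C[C@H:3]1[C:5](CC)=[C:4](C)[CH2:8][N:9]1C`, with the ethyl-bearing carbon next to C3 and the methyl-bearing carbon next to C8. In both products a five-membered ring holds C3, N9, C8, C4 and C5. C3-N9 drops to a single bond, and a double bond remains between C4 and C5. The two paths differ in which alkyl group ends up beside the vinyl-bearing carbon.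

From the structures one would expect methyl and ethyl to act on the triple bond to nearly the same degree. The forecaster reasoned that the choice should then rest on what stands beside the vinyl group as the ring forms. On path 2 the ethyl group would be brought close to the vinyl group on C3. On path 1 that neighbour would be the methyl group. The forecaster judged that the ethyl group in that place should cost slightly more than the methyl group. The forecaster expected that path 1 would have the lower barrier.

Unless something else is named, barriers are counted from the separated molecules and given in electronic energy, in the gas phase, at ωB97M-V/def2-TZVP//B3LYP-D3(BJ)/def2-SVP. The blind forecast that path 1 would have the lower barrier does not hold: the barrier in electronic energy above the separated molecules at ωB97M-V/def2-TZVP//B3LYP-D3(BJ)/def2-SVP in the gas phase on path 1, 3.0 kcal/mol, and that on path 2, 3.1 kcal/mol, are about the same.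

Now each path can be followed to its transition state, where the reacting atoms form a ring of five atoms. Take the two forming bonds of path 1: C3-C4 at the transition state of path 1, 2.59 Å, is longer than C8-C5, 2.33 Å. By bond order is meant the Wiberg bond order in the IAO basis, at B3LYP-D3(BJ)/def2-SVP. Counted that way, C3-C4 stands at 18% of its change in bond order at the transition state of path 1, and C8-C5 stands at 25% of its change in bond order.

The forming bonds of path 2 come next: C8-C4 at the transition state of path 2, 2.34 Å, is shorter than C3-C5, 2.56 Å. Here C3-C5 stands at 18% of its change in bond order at the transition state of path 2, and C8-C4 stands at 25% of its change in bond order. As to where these saddle points lie, the transition state is early in both paths.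

For the verdict on the two barriers, the barrier in electronic energy above the separated molecules at ωB97M-V/def2-TZVP//B3LYP-D3(BJ)/def2-SVP in the gas phase of path 2 and that of path 1 lie 0.1 kcal/mol apart, which counts as about the same. Path 1 and path 2 lie too close to name a winner.

The two rings at the end of the paths can be set side by side too: the reaction energy in electronic energy between the separate, relaxed molecules of the two sides at ωB97M-V/def2-TZVP//B3LYP-D3(BJ)/def2-SVP in the gas phase on path 1, -81.5 kcal/mol, and that on path 2, -81.8 kcal/mol, are about the same. Last comes the level used for the geometries, where the barrier in electronic energy above the separated molecules at B3LYP-D3(BJ)/def2-SVP in the gas phase on path 1, 0.6 kcal/mol, and that on path 2, 0.8 kcal/mol, are about the same.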